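In `O[C@H]1C[C@H:5]1[C:7]#[N:6]` the ring carbon C5 carries a cyano group through its carbon C7, and N6 sits at the outer end of that group. In `O[C@H]1C[C@H:5]1[N+:6]#[C-:7]` the same group is turned round: C5 is now joined to N6, and C7 is the outer atom with a formal negative charge, N6 bearing the positive one. Read off the drawings, C5-N6 forms and C5-C7 breaks. The three-membered carbon ring and its hydroxyl group on the neighbouring carbon are drawn the same on both sides. At the saddle point the reacting atoms C5, N6 and C7 form a ring of three atoms. Which other reactions change the same bonds?

The class is defined by the bonds that form and break (C5-N6 forms, and C5-C7 breaks), by one reactant molecule and by the data set of Grambow, Pattanaik and Green, computed anew at B3LYP-D3(BJ)/def2-SVP; nothing else is shared by rule. The numbers of the class are counted over 49 of the reactions of this class from the data set of Grambow, Pattanaik and Green that we have computed anew, drawn by lot, each with a path of our own that joins its two ends.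

How high do such barriers lie? A convention comes in at this point: barriers are counted from the minimum at the reactant end of the path; unless something else is named they are given in electronic energy, in the gas phase, at ωB97M-V/def2-TZVP//B3LYP-D3(BJ)/def2-SVP. Counted over those reactions, the collection has a median barrier of the class of 58.4 kcal/mol in electronic energy above the minimum at the reactant end of the path. This number is a median; it is not this reaction's barrier. Beside it stands a median reaction energy of the class of 20.3 kcal/mol in electronic energy.

What does this say about the present reaction before its own saddle point has been looked at? Here the class card's estimate of 58.4 kcal/mol for the barrier in electronic energy above the minimum at the reactant end of the path at ωB97M-V/def2-TZVP//B3LYP-D3(BJ)/def2-SVP in the gas phase, made without this reaction, came out 2.1 kcal/mol too low. How good is such an estimate when it is tried on the members themselves? The test gives a mean absolute error of 6.3 kcal/mol for the card's own estimate of the barrier in electronic energy (the median of the other members), each member left out in turn.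

Now the case itself. What does the turning of the cyano group on C5 cost? For this reaction the calculation finds a 60.5 kcal/mol barrier in electronic energy above the minimum at the reactant end of the path at ωB97M-V/def2-TZVP//B3LYP-D3(BJ)/def2-SVP in the gas phase. And where does the product end lie? The path ends with a reaction energy of 22.1 kcal/mol in electronic energy between the minima at the two ends of the path at ωB97M-V/def2-TZVP//B3LYP-D3(BJ)/def2-SVP in the gas phase. As for the place of the summit along the path, the saddle point is early.

The lengths remain. How long are the two changing bonds where the class has its saddle points? For the breaking bond the count yields a 10th-percentile C5-C7 length of 1.69 Å at the transition states of the class, a median C5-C7 length of 1.80 Å and a 90th-percentile C5-C7 length of 2.01 Å. For the forming bond there is a 10th-percentile C5-N6 length of 1.74 Å.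

What do these counts give for the present reaction? For the new bond, the class card's estimate of 1.85 Å for C5-N6 at the transition state, made without this reaction, came out 0.01 Å too long. For the bond that is given up, the class card's estimate of 1.80 Å for C5-C7 at the transition state, made without this reaction, came out 0.13 Å too long. The optimised saddle point of this reaction has lengths of 1.84 Å for C5-N6 and 1.67 Å for C5-C7 at the transition state.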